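`[Rh+:3]<-1<-2<-3<-4([N:1](OC)C(=O)c5[cH:5]c(n(C)n5)-c5ccc(cc5)C)(<-[c-]5([c]4([c]3([c]2(C)[c]51C)C)C)C)[O:6]C(C)=[O:2]`

The organic partner is a pyrazole carboxamide, held on rhodium Rh3 through its amide nitrogen N1, which also carries a methoxy group. The pyrazole has a methyl group on a ring nitrogen and a tolyl group on the ring carbon beside that nitrogen. Its carbon C5, which holds H5, lies between the tolyl-bearing carbon and the carbon bearing the amide. The step is drawn as follows: `[Rh+:3]<-1<-2<-3<-4([N:1](OC)C(=O)c5[cH:5]c(n(C)n5)-c5ccc(cc5)C)(<-[c-]5([c]4([c]3([c]2(C)[c]51C)C)C)C)[O:6]C(C)=[O:2]>>[Rh+:3]1<-2<-3<-4<-5([c:5]6c(nn(C)c6-c6ccc(C)cc6)C([N:1]1OC)=O)(<-[O:6]=C(C)[OH:2])<-[c]1(C)[c]5(C)[c]2(C)[c]3([c-]14C)C`. At the start Rh3 carries pentamethylcyclopentadienyl and acetate. The ring on the metal has a methyl group on each of its carbons and sits side-on, while acetate is attached through O6 and ends in O2. By the drawing, Rh3-C5 and H5-O2 form, and C5-H5 breaks. The step is a metalation of an aromatic carbon by rhodium, with the proton passed to a bound carboxylate. In the end form, Rh3, N1, the carbonyl carbon, the amide-bearing ring carbon and C5 make up a new ring, and acetic acid stays on the metal through O6, with the former H5 on O2. Geometries and energies were produced by the neural network potential OrbMol v2. What charge does the whole carry? The whole is neutral, as the charges drawn on the metal and on its ring cancel. Where does C5 sit at the start? At the start C5 touches Rh3, though the drawing shows no bond. What shape do the three points take? Take the new metal-carbon bond first. Rh3-C5 goes from 2.44 Å through 2.17 Å in the transition structure to 2.04 Å. Next follow H5 on its way from carbon to oxygen. C5-H5 runs from 1.08 Å in the first minimum to 1.36 Å at the saddle point, and H5-O2 is 1.27 Å at the transition state and 0.99 Å in the second minimum. The angle C5-H5-O2 is 172° at the saddle point. Now turn to the acetate oxygen that stays on the metal. Rh3-O6 moves from 2.09 Å in the first minimum to 2.13 Å at the saddle and to 2.20 Å in the second minimum. At the saddle point the angle O6-Rh3-C5 comes to 98°. The new ring then holds its angle at the metal. At the transition state the angle N1-Rh3-C5 is 76°, in the second minimum 77°. With the geometry read, the energies remain. OrbMol v2 imitates ωB97M-V/def2-TZVPD, and a small network taught at this level on like steps corrected the electronic energies. Which form serves as the zero of energy? The start is the form with one arm of the carboxylate free, and the cost of reaching it from the chelate is left out. Numbers mean gas-phase electronic energy, counted from the starting form. Passage through the transition state requires an activation barrier of 12.4 kcal/mol. The barrier comes from a single initial conformer. The step ends 3.8 kcal/mol above its start. What do these energies leave out? Zero-point energy is not part of the electronic energies, and a hydrogen moves in this step. What lies beyond this step? The remaining steps of the cycle were not computed.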